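`C[C:2]1=[CH:7][CH:9]=[CH:6]C1.FC(F)[CH:3]=[O:5]`

One group separates the two reactions: the substituent on C2 of the diene is methyl in `C[C:2]1=[CH:7][CH:9]=[CH:6]C1` and methoxycarbonyl in `COC(=O)[C:2]1=[CH:7][CH:9]=[CH:6]C1`. Everything else stays the same, and the partner in both is the aldehyde `FC(F)[CH:3]=[O:5]`. The reaction of the methyl member is drawn as `C[C:2]1=[CH:7][CH:9]=[CH:6]C1.FC(F)[CH:3]=[O:5]>>C[C@:2]12C[C@H:6]([CH:9]=[CH:7]1)[C@H:3](C(F)F)[O:5]2`, that of the methoxycarbonyl member as `COC(=O)[C:2]1=[CH:7][CH:9]=[CH:6]C1.FC(F)[CH:3]=[O:5]>>COC(=O)[C@@:2]12C[C@@H:6]([CH:9]=[CH:7]1)[C@@H:3](C(F)F)[O:5]2`. Two bonds form in each: C2-O5 at one end of the diene and C6-C3 at the other, and the carbon and oxygen of the aldehyde end up bridging the five-membered ring. Within the diene, C7-C2 and C6-C9 drop to single bonds and C9-C7 rises to a double bond, while C3-O5 drops to a single bond. The varied group stands directly on C2, an atom that gains a bond.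

What happens to the barrier when methoxycarbonyl takes the place of methyl? Does the bond at C2 answer to the change, or the one at the opposite end of the diene? Where does the step end in each case?

In what follows, the level is ωB97M-V/def2-TZVP//B3LYP-D3(BJ)/def2-SVP in the gas phase, the energies are given in electronic energy and a barrier is counted from the separated molecules, unless something else is named. On the barrier itself, from the methyl member to the methoxycarbonyl member the barrier in electronic energy above the separated molecules at ωB97M-V/def2-TZVP//B3LYP-D3(BJ)/def2-SVP in the gas phase goes up by 6.5 kcal/mol, from 9.4 kcal/mol to 15.9 kcal/mol.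

Each transition state now comes up in its own right, endo in both members, with the reacting atoms in a ring of six atoms. The bond at the atom carrying the group is C2-O5, and it is the one to look at now. The calculation has a C2-O5 distance of 2.18 Å at the transition state of the methyl member, beside a C2-O5 distance of 2.15 Å at the transition state of the methoxycarbonyl member. Then comes the bond at the opposite end of the diene: C6-C3 at the transition state of the methyl member, 1.94 Å, is longer than that bond at the transition state of the methoxycarbonyl member, 1.90 Å.

Lengths alone give the positions of the atoms. The bond orders are of Wiberg's kind, in the IAO basis, at B3LYP-D3(BJ)/def2-SVP. Which of the two new bonds has come further in each member? At the transition state of the methyl member, C6-C3 is further along than C2-O5, and C6-C3 is further along than C2-O5 at the transition state of the methoxycarbonyl member. Set side by side, the two members are about the same in the share of its change in bond order that C6-C3 has made and the share of its change in bond order that C2-O5 has made, all at the transition state. As for the position along the path, the transition state is central in both members.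

Where does the step end? The reaction energy in electronic energy between the separate, relaxed molecules of the two sides at ωB97M-V/def2-TZVP//B3LYP-D3(BJ)/def2-SVP in the gas phase for the methyl member, -21.2 kcal/mol, is lower than that for the methoxycarbonyl member, -13.6 kcal/mol.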